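Look at the bonds that have to be made and broken in `[H]/[N:1]=[N:4]/[CH2:8][O:9]C>>[NH:1]=[N+:4]=[CH-:8].C[OH:9]`. O9-H8 forms. C8-H8 breaks, and C8-O9 breaks as well. The reactant `[H]/[N:1]=[N:4]/[CH2:8][O:9]C` carries both H8 and the methoxy oxygen O9 on one and the same carbon, C8. What leaves, then? H8 goes over from C8 to its neighbour O9, and O9 departs with it as methanol, `CO`. What stays is `[CH-:8]=[N+:4]=[NH:1]`, drawn with a formal negative charge on C8 and a formal positive charge on N4.

How many atoms take part in the shuffle at the saddle point? Three: C8, H8 and O9 form a ring of three atoms there. You can read that straight from the list of bonds, for each of the three pairs appears in it.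

Now to the point of today's case. The saddle point and the minima on both sides of it were optimised at B3LYP-D3(BJ)/def2-SVP; every other level you will meet is a single point on those geometries. Two questions are open. How high is the climb to this three-membered arrangement? And how much does the answer move when you keep the structures and change only the level?

You need a convention for that, so let me fix it once: energies are given in electronic energy at B3LYP-D3(BJ)/def2-SVP in the gas phase, unless something else is named, and a barrier is counted from the minimum at the reactant end of the path.

Start with the geometry's own level, where the calculation gives a barrier of 61.7 kcal/mol in electronic energy above the minimum at the reactant end of the path at B3LYP-D3(BJ)/def2-SVP in the gas phase. What does the dispersion term do to it? Here at B3LYP-D3(BJ)/def2-SVP, in electronic energy, the D3(BJ) dispersion term moves the barrier, counted from the minimum at the reactant end of the path, by 0.0 kcal/mol, which counts as about the same. Now walk through all the levels with me, one functional after another: with the saddle point and the minima on both sides kept as optimised at B3LYP-D3(BJ)/def2-SVP, the barrier in electronic energy above the minimum at the reactant end of the path in the gas phase comes to 61.7 kcal/mol at B3LYP/def2-SVP, 75.0 kcal/mol at M06-2X/def2-TZVP, 72.8 kcal/mol at ωB97M-V/def2-TZVP and 61.7 kcal/mol at B3LYP-D3(BJ)/def2-SVP.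

The reaction energies deserve a paragraph of their own. What does it cost to get from one end of the path to the other? For the geometry's own level the calculation gives a reaction energy of 26.8 kcal/mol in electronic energy between the minima at the two ends of the path at B3LYP-D3(BJ)/def2-SVP in the gas phase. With the dispersion term left out it gives a reaction energy of 25.8 kcal/mol in electronic energy between the minima at the two ends of the path at B3LYP/def2-SVP//B3LYP-D3(BJ)/def2-SVP in the gas phase. Next in line you find a reaction energy of 31.6 kcal/mol in electronic energy between the minima at the two ends of the path at M06-2X/def2-TZVP//B3LYP-D3(BJ)/def2-SVP in the gas phase. The remaining functional yields a reaction energy of 33.1 kcal/mol in electronic energy between the minima at the two ends of the path at ωB97M-V/def2-TZVP//B3LYP-D3(BJ)/def2-SVP in the gas phase.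

Only now take the shifts of the barrier against the geometry's own level, in the same order. According to the calculation, going from B3LYP-D3(BJ)/def2-SVP to M06-2X/def2-TZVP//B3LYP-D3(BJ)/def2-SVP, in electronic energy in the gas phase, raises the barrier, counted from the minimum at the reactant end of the path, by 13.2 kcal/mol. And for the other functional, going from B3LYP-D3(BJ)/def2-SVP to ωB97M-V/def2-TZVP//B3LYP-D3(BJ)/def2-SVP, in electronic energy in the gas phase, raises the barrier, counted from the minimum at the reactant end of the path, by 11.1 kcal/mol.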